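`CCC[S@:2](=O)[O:5][CH2:8][C:7](C)=[CH2:4]`

The question is how high the barrier of this step is and which numbers can stand for it.

The ring of atoms in which the bonds change runs through S2, O5, C8, C7 and C4 of the step `CCC[S@:2](=O)[O:5][CH2:8][C:7](C)=[CH2:4]>>CCC[S:2](=O)([CH2:4][C:7](C)=[CH2:8])=[O:5]`, five reacting atoms in all at the transition state. In the reactant, S2 carries the propyl chain and two oxygens, one of them O5; O5 carries the methylene carbon C8; C8 stands on C7, which bears a methyl group and a double bond to the methylene end C4. Read from left to right, C4-S2 forms and C8-O5 breaks. C7-C8 rises to a double bond, C4-C7 drops to a single bond, and O5-S2 rises to a double bond. The step drawn here, read from left to right, is a [2,3] rearrangement of an allyl sulfinate to an allyl sulfone.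

Four things are open. How high is the saddle point above the reactant? From which point does the count start? How far does the number move when the level of theory changes on the same geometries? And where does the step end in energy?

Here the level is ωB97M-V/def2-TZVP//B3LYP-D3(BJ)/def2-SVP in the gas phase, energies are told in electronic energy and a barrier is measured from the reactant at its lowest located minimum, save where something else is named. For this step the calculation finds a barrier that comes to 37.0 kcal/mol in electronic energy above the reactant at its lowest located minimum at ωB97M-V/def2-TZVP//B3LYP-D3(BJ)/def2-SVP in the gas phase.

One molecule stands left of the arrow, so the count starts from that molecule. Its path also has a minimum at the reactant end, a starting point of its own, and from there the step has a barrier that comes to 37.0 kcal/mol in electronic energy above the minimum at the reactant end of the path at ωB97M-V/def2-TZVP//B3LYP-D3(BJ)/def2-SVP in the gas phase.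

Now the level of theory. One set of structures, the saddle point and the minima on both sides as optimised at B3LYP-D3(BJ)/def2-SVP, gives a barrier in electronic energy above the reactant at its lowest located minimum in the gas phase of 35.5 kcal/mol at B3LYP-D3(BJ)/def2-SVP, 38.3 kcal/mol at M06-2X/def2-TZVP, 31.2 kcal/mol at PBE0-D3(BJ)/def2-TZVP, 39.2 kcal/mol at ωB97X-D/6-311+G(d,p) and 37.0 kcal/mol at ωB97M-V/def2-TZVP. How far does each of three levels stand from the level of the geometries? In electronic energy in the gas phase, the change from B3LYP-D3(BJ)/def2-SVP to M06-2X/def2-TZVP//B3LYP-D3(BJ)/def2-SVP raises the barrier, counted from the reactant at its lowest located minimum, by 2.8 kcal/mol. On the same terms, in electronic energy in the gas phase, the change from B3LYP-D3(BJ)/def2-SVP to ωB97X-D/6-311+G(d,p)//B3LYP-D3(BJ)/def2-SVP raises the barrier, counted from the reactant at its lowest located minimum, by 3.7 kcal/mol. Beside these two, in electronic energy in the gas phase, the change from B3LYP-D3(BJ)/def2-SVP to PBE0-D3(BJ)/def2-TZVP//B3LYP-D3(BJ)/def2-SVP lowers the barrier, counted from the reactant at its lowest located minimum, by 4.3 kcal/mol.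

Where does the step end? The rearrangement shows a reaction energy that comes to 4.6 kcal/mol in electronic energy between the minima at the two ends of the path at B3LYP-D3(BJ)/def2-SVP in the gas phase. The step ends with a reaction energy that comes to -8.8 kcal/mol in electronic energy between the minima at the two ends of the path at ωB97M-V/def2-TZVP//B3LYP-D3(BJ)/def2-SVP in the gas phase.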